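`O=[C:4]1[CH2:3][C@:6](c2ccccc2)(c2ccccc2F)[O:9]1`

What exactly changes between the two sides of this step, atom by atom?

Start at C6, which in the drawing `O=[C:4]1[CH2:3][C@:6](c2ccccc2)(c2ccccc2F)[O:9]1>>O=[C:4]=[O:9].Fc1ccccc1[C:6](c1ccccc1)=[CH2:3]` carries a phenyl ring and a fluorophenyl ring, with the fluorine on the ring carbon next to the one bonded to C6. The step drawn here, read from left to right, is a loss of carbon dioxide from a beta-lactone ([2+2] cycloreversion to an alkene).

On the left stands one molecule, the lactone `O=[C:4]1[CH2:3][C@:6](c2ccccc2)(c2ccccc2F)[O:9]1`. Its ring has four atoms: C4, C3, C6 and O9, with O9 closing back to C4. C4 is the carbonyl carbon of the ring and bears an oxygen outside the ring, which carries no label. C3 is a methylene group between C4 and C6, and O9 is the ring oxygen, bonded to C4 and to C6. The four substituents on C6 are all different, and the drawing gives this carbon a defined configuration.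

On the right stand two molecules. One is carbon dioxide, `O=[C:4]=[O:9]`, made of C4, O9 and the unlabelled oxygen. The other is the alkene `Fc1ccccc1[C:6](c1ccccc1)=[CH2:3]`, which holds C3, C6 and both aryl rings.

Two bonds of the ring break: C3-C4 and C6-O9. No pair of atoms that was apart on the left is bonded on the right. C3-C6, a single bond in the lactone, rises to a double bond in the alkene, and O9-C4 rises to a double bond in carbon dioxide. C4 bears two double bonds to oxygen on the right, one to O9 and one to the unlabelled oxygen. C3 is the methylene end of the alkene, and the configuration drawn at C6 has no counterpart on the right, where C6 bears the two aryl rings and its double bond to C3.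

Reaction energies are differences between the separate, relaxed molecules of the two sides; both levels are run on one set of geometries, from B3LYP-D3(BJ)/def2-SVP; all energies are electronic energies in the gas phase. For this step the calculation gives a reaction energy of -14.1 kcal/mol at B3LYP/def2-SVP and of -9.8 kcal/mol at B3LYP-D3(BJ)/def2-SVP; the shift is +4.3 kcal/mol. For this class (172 counted steps), the median shift is +4.2 kcal/mol and eight of ten fall between +3.4 kcal/mol and +4.8 kcal/mol; among those counted, this step lies inside that span. Given a further step of the class, its reaction energy at B3LYP/def2-SVP plus 4.2 kcal/mol stands for the one at B3LYP-D3(BJ)/def2-SVP, give or take 0.8 kcal/mol (how far the span above reaches from its median); the margin tells how well the one level can stand in for the other in this class, not how accurate either is. Applied to this step, the rule turns -14.1 kcal/mol into -9.9 kcal/mol (plus 4.2 kcal/mol); the value computed at B3LYP-D3(BJ)/def2-SVP is -9.8 kcal/mol; the difference, 0.1 kcal/mol, is inside the margin.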